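Student: What happens in `C[N:4](N)[C:5](C)(C)[C:8](C)(N)[CH3:1]>>C[N:4](N)[C@@:8](C)(N)[C:5](C)(C)[CH3:1]`, how high is the barrier, and how far have the bonds come at the top?

Tutor: The forecaster pictured two groups trading places in one motion: the methyl C1 going from C8 to C5 and the nitrogen N4 going from C5 to C8. Let us check that picture against the drawing, atom by atom. In the reactant, C8 carries C1, a second methyl group and an amino group. Its neighbour C5 carries two methyl groups and N4, and N4 bears a methyl group and an amino group of its own. In the product, C5 carries three methyl groups, and C8 carries N4, one methyl group and the amino group. So C8-C1 and C5-N4 break, while C5-C1 and C8-N4 form. The reacting atoms C1, C5, C8 and N4 form a ring of four atoms at the transition state.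

Now follow the forecaster's reasoning from those structures. The forecaster reasoned that reactant and product were near-twins, so the saddle point should sit midway along the path. The barrier was a separate question. The forecaster argued that a methyl group would offer no lone pair for bridging between two carbons. It reasoned that the nitrogen could use its lone pair to bridge, but that the methyl half of the motion would still set the barrier. Two lengths came next. The breaking C8-C1 bond should stretch to a bridging length. The forecaster expected the forming C8-N4 bond to be shorter than that, since carbon-nitrogen bonds should be shorter than carbon-carbon bonds and the lone pair should assist.

With that reasoning laid out, we can turn to the calculation. Unless something else is named, an energy here is an electronic energy at ωB97M-V/def2-TZVP on geometries from B3LYP-D3(BJ)/def2-SVP in the gas phase, and a barrier is counted from the minimum at the reactant end of the path. Compare the two ends of the path to start with: the calculation gives a reaction energy in electronic energy between the minima at the two ends of the path at ωB97M-V/def2-TZVP//B3LYP-D3(BJ)/def2-SVP in the gas phase that comes to -0.1 kcal/mol. The climb to the saddle point comes out as a barrier of 97.8 kcal/mol in electronic energy above the minimum at the reactant end of the path at ωB97M-V/def2-TZVP//B3LYP-D3(BJ)/def2-SVP in the gas phase. The blind forecast of 52.0 kcal/mol for the barrier in electronic energy above the minimum at the reactant end of the path at ωB97M-V/def2-TZVP//B3LYP-D3(BJ)/def2-SVP in the gas phase came out 45.8 kcal/mol too low.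

Next comes the geometry, one bond at a time. For the methyl group leaving C8, the optimised structures have C8-C1 at 1.54 Å at the reactant end of the path and then C8-C1 at 2.22 Å at the transition state. The forecast of 2.05 Å for C8-C1 came out 0.17 Å too short. For the nitrogen arriving at C8, the computed path has C8-N4 at 1.49 Å at the product end of the path and C8-N4 at 2.53 Å at the transition state. The forecast of 1.95 Å for C8-N4 came out 0.58 Å too short. The remaining two bonds of the ring complete the geometry, and the saddle point has C5-N4 at 2.38 Å and C5-C1 at 2.15 Å.

Lengths alone leave open how far each bond has come, so let us bring in bond orders and charges, where bond orders are Wiberg bond orders in the IAO basis and charges are IAO charges, at B3LYP-D3(BJ)/def2-SVP. Take the nitrogen first, with N4 with a charge of -0.17 e at the reactant end of the path and N4 with a charge of -0.49 e at the transition state. The migrating methyl carbon appears as C1 with a charge of -0.38 e at the reactant end of the path and C1 with a charge of -0.49 e at the transition state. Around the ring, C8-C1 stands at 73% of its change in bond order, and C5-N4 stands at 79% of its change in bond order. In the other pair, C5-C1 stands at 38% of its change in bond order, and C8-N4 stands at 3% of its change in bond order. Put side by side, the bond order of C5-C1 at the transition state, 0.38, is larger than that of C8-N4, 0.03. As for the course of the motion, along the path C5-C1 changes before C8-N4. The path has a single stage. Across the four bonds the computed structure has a synchronicity of 0.62 at the transition state. The four forming and breaking bonds have made 48% of their change in bond order on average at the transition state. The blind forecast that the transition state would be central holds: the saddle point is central.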